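`O=C1CC[N+:7](=[CH2:8])[N-:9]1.C1CC1[CH:4]=[CH2:3]>>O=C1CC[N:7]2[CH2:8][C@@H:4](C3CC3)[CH2:3][N:9]12`

`O=C1CC[N+:7](=[CH2:8])[N-:9]1.COC[CH:4]=[CH2:3]>>COC[C@H:4]1[CH2:8][N:7]2CCC(=O)[N:9]2[CH2:3]1`

One class holds both reactions shown: taken from left to right as drawn, either one is a 1,3-dipolar cycloaddition of an azomethine imine to an alkene.

The cyclopropyl member and the methoxymethyl member start from the same left-hand partner: a five-membered ring with two adjacent nitrogens and a carbonyl group. On that partner N7 carries the positive charge and a double bond out of the ring to the methylene carbon C8, while N9, bonded to the carbonyl carbon, carries the negative charge. The other molecule on the left is a terminal alkene with its double bond between C4 and C3, and C3 is the bare methylene end. The right-hand side of each reaction is one neutral molecule: two five-membered rings sharing the nitrogen-nitrogen bond. Two bonds form in each reaction, C8-C4 and N9-C3. C8-N7 drops to a single bond, and C4-C3 drops to a single bond. Both formal charges are gone. The one group that changes stands on C4: a cyclopropyl ring in the cyclopropyl member, joined through one of its ring carbons, and a methoxymethyl group in the methoxymethyl member, joined through its methylene carbon, with the oxygen one atom further off. On the left, C4 is an alkene carbon carrying that group directly; on the right, it carries the group directly as a member of the new ring, bonded to C8 and C3.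

One definition serves both members: right-hand side less left-hand side, taken between the separate, relaxed molecules of the two sides; the level B3LYP-D3(BJ)/def2-SVP and the gas phase are common to the four reaction energies; which member has the lower, that is the more negative, reaction energy is said only for differences above 1.0 kcal/mol; reactants and products keep the structures optimised at B3LYP-D3(BJ)/def2-SVP, where their harmonic frequencies are computed as well; the conditions behind a free energy are an ideal gas at 1 atm for each molecule, and 298.15 K; both reactions join two molecules into one; the entropy lost with the free motion of two molecules enters only the free energy, with a plus sign.

For the reaction energy in electronic energy the calculation returns -41.9 kcal/mol for the cyclopropyl member and -44.6 kcal/mol for the methoxymethyl member: a difference of 2.7 kcal/mol, and the methoxymethyl member lies lower.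

In free energy the cyclopropyl member shows a reaction energy of -22.5 kcal/mol, the methoxymethyl member one of -25.8 kcal/mol; the two differ by 3.3 kcal/mol, with the methoxymethyl member the lower.

Subtracting the cyclopropyl member's reaction energy from the methoxymethyl member's gives the energy of a formal exchange: the methoxymethyl member's reaction forwards, the cyclopropyl member's backwards.

From electronic energy to free energy, +19.4 kcal/mol is the shift of the cyclopropyl member's reaction energy and +18.8 kcal/mol that of the methoxymethyl member's; the difference reads -2.7 kcal/mol in electronic energy and -3.3 kcal/mol in free energy and so changes by 0.6 kcal/mol.

The count for this class covers 288 pairs built from 303 reactions: signs aside, the median is 18.9 kcal/mol for a reaction energy's shift and 0.5 kcal/mol for a difference's change, and 0.9 kcal/mol bounds the change in eight pairs out of ten; ranking is possible in electronic energy for 200 pairs: in free energy the ranking comes out the same in 175, opposite in none, too close to call in 25; this pair is one of the pairs counted for the class.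

If a further pair from the class is to be judged, the difference in electronic energy is kept as the estimate in free energy, with 0.9 kcal/mol either way covering eight cases out of ten; the lower member stays the lower in 175 of 200 pairs that can be ranked; a difference changes by 0.5 kcal/mol in the median, a reaction energy on its own shifts by 18.9 kcal/mol: at least twice as much; whether the harmonic treatment is right in itself, these counts do not say.

Carried over unchanged, this pair's difference would be off by 0.6 kcal/mol, within the 0.9 kcal/mol allowed; the methoxymethyl member stays the lower member, in electronic energy and in free energy.

How often such an estimate holds was counted on some computed cases of the class; for further cases it may hold less often.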